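Which bonds have to be made and broken in the step `CN(C)C(=O)[N-:4]/[N+:5](C)=[N:9]/C.Cl[C:8]#[CH:2]>>CN(C)C(=O)[N:4]1[N:5](C)[N:9](C)[CH:2]=[C:8]1Cl`, and what does the drawing show at each reacting atom? The step drawn here, read from left to right, is a 1,3-dipolar cycloaddition of an azimine to an alkyne. The bonds to make are N9-C2 and N4-C8, both new on the product side, and no bond breaks outright as drawn. N9-N5, a double bond in the azimine, drops to a single bond. C2-C8 is a triple bond in the alkyne and a double bond in the product. The azimine is an open chain of three nitrogens, with N5 in the middle and N4 and N9 at its ends. N4 bears a formal negative charge and the carbonyl carbon of a dimethylamide group, whose own nitrogen carries two methyl groups. N5 bears a formal positive charge and a methyl group, and N9 bears a methyl group. The alkyne is chloroacetylene, with chlorine on C8 and hydrogen on C2. The product is a five-membered ring with the atom sequence N4, N5, N9, C2, C8, and it carries no formal charge on any atom. One set of geometries, optimised at B3LYP-D3(BJ)/def2-SVP, serves both levels; the energies are electronic, in the gas phase; a reaction energy is the difference between the separate, relaxed molecules of the two sides. This step's reaction energy is -63.0 kcal/mol at B3LYP-D3(BJ)/def2-SVP and -54.0 kcal/mol at B3LYP-D3(BJ)/def2-TZVP, a shift of +9.0 kcal/mol. Over 413 counted steps of this class, the shift has its median at +9.5 kcal/mol; +7.8 kcal/mol to +11.4 kcal/mol holds eight of ten; among those counted, this step lies inside that span. For a further step in this class, add 9.5 kcal/mol to its reaction energy at B3LYP-D3(BJ)/def2-SVP to estimate the one at B3LYP-D3(BJ)/def2-TZVP, usually to within 1.9 kcal/mol, as far as that span reaches from the median; what the margin covers is the shift's spread among the counted steps, not the error of either level. Worked on this step, -63.0 kcal/mol plus 9.5 kcal/mol makes -53.5 kcal/mol, where B3LYP-D3(BJ)/def2-TZVP gives -54.0 kcal/mol; the difference, 0.5 kcal/mol, is inside the margin.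

How often such an estimate holds was counted on some computed cases of the class; for further cases it may hold less often.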